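`Br[c:4]1[cH:8][cH:2]o[cH:6]1.C[C:1](C=O)=[CH2:3]`

Six atoms carry every change of this cycloaddition: C1 and C3 of `C=C(C)C=O`, and C2, C8, C4 and C6 of `Brc1ccoc1`. At the saddle point these reacting atoms form a ring of six, in the endo arrangement, with the aldehyde partner s-cis. The labelled equation is `Br[c:4]1[cH:8][cH:2]o[cH:6]1.C[C:1](C=O)=[CH2:3]>>C[C@:1]1(C=O)[C@@H:2]2O[C@@H:6]([C:4](Br)=[CH:8]2)[CH2:3]1`. Read from the drawn structures, C2-C1 forms and C6-C3 forms. Within the furan, C2-C8 drops to a single bond, C4-C6 drops to a single bond, and C8-C4 rises to a double bond; in the other partner C1-C3 drops to a single bond. C1 bears the methyl and the formyl group, C4 bears the bromine, and the ring oxygen bridges C2 and C6 in the product `C[C@@]1(C=O)C[C@H]2O[C@@H]1C=C2Br`.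

The saddle point and the minima on both sides were optimised at B3LYP-D3(BJ)/def2-SVP in the gas phase; each further level enters as a single point on those geometries. What remains open is how high the barrier stands, and by how much that height depends on the level named with it. How does the answer differ across the five other levels at hand? A convention comes beforehand: unless something else is named, an energy here is an electronic energy at B3LYP-D3(BJ)/def2-SVP in the gas phase, and a barrier is counted from the separated molecules.

The shifts are taken in the order of the level names. In the calculation, going from B3LYP-D3(BJ)/def2-SVP to B3LYP/6-31G(d)//B3LYP-D3(BJ)/def2-SVP, in electronic energy in the gas phase, raises the barrier, counted from the separated molecules, by 9.1 kcal/mol. With the same basis set and the dispersion-corrected form, going from B3LYP-D3(BJ)/def2-SVP to B3LYP-D3(BJ)/6-31G(d)//B3LYP-D3(BJ)/def2-SVP, in electronic energy in the gas phase, moves the barrier, counted from the separated molecules, by 0.6 kcal/mol, which counts as about the same. Three levels with the triple-zeta basis set remain. For this saddle point, going from B3LYP-D3(BJ)/def2-SVP to M06-2X/def2-TZVP//B3LYP-D3(BJ)/def2-SVP, in electronic energy in the gas phase, raises the barrier, counted from the separated molecules, by 5.5 kcal/mol. Next, going from B3LYP-D3(BJ)/def2-SVP to PBE0-D3(BJ)/def2-TZVP//B3LYP-D3(BJ)/def2-SVP, in electronic energy in the gas phase, moves the barrier, counted from the separated molecules, by 0.2 kcal/mol, which counts as about the same. Finally, going from B3LYP-D3(BJ)/def2-SVP to ωB97M-V/def2-TZVP//B3LYP-D3(BJ)/def2-SVP, in electronic energy in the gas phase, raises the barrier, counted from the separated molecules, by 5.9 kcal/mol.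

These statements concern one saddle point and six levels, and nothing beyond them is claimed. As for the barriers themselves, on the geometries optimised at B3LYP-D3(BJ)/def2-SVP, the saddle point's and those of the minima on both sides, the barrier in electronic energy above the separated molecules in the gas phase comes to 14.0 kcal/mol at B3LYP-D3(BJ)/def2-SVP, 23.1 kcal/mol at B3LYP/6-31G(d), 13.4 kcal/mol at B3LYP-D3(BJ)/6-31G(d), 19.5 kcal/mol at M06-2X/def2-TZVP, 14.2 kcal/mol at PBE0-D3(BJ)/def2-TZVP and 20.0 kcal/mol at ωB97M-V/def2-TZVP.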